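Which bonds have to be made and broken, atom by atom, in `C[Si](C)(C)C[C:6]#[N+:2][CH-:9][C:5](C)=[O:8]>>C[Si](C)(C)C[c:6]1[o:8][c:5](C)[cH:9][n:2]1`? As drawn, from left to right, this step is a ring closure of a C-acyl nitrile ylide to an oxazole. Start with the reactant, an open chain. C6 carries a trimethylsilylmethyl group and is joined by a triple bond to N2, which bears the formal positive charge. N2 is joined by a single bond to C9, which carries one hydrogen and the formal negative charge. C9 is bonded in turn to C5, and C5 carries a methyl group and a double bond to O8. Which atoms have to meet? C6 and O8, the two ends of the stretch that runs through N2, C9 and C5. The one bond to make is C6-O8, and it closes a five-membered ring of C6, N2, C9, C5 and O8. And what has to break? No bond is lost outright; bonds of the chain change order instead. C6-N2 drops to a double bond, C5-O8 drops to a single bond, and C9-C5 rises to a double bond. The product is a neutral oxazole in which C6 bears the trimethylsilylmethyl group, C5 the methyl group and C9 its hydrogen. In this class one molecule passes through the saddle point; its barriers here are measured from the reactant at its lowest located minimum, at B3LYP-D3(BJ)/def2-SVP, on that level's own geometries and harmonic frequencies, the gas ideal at 1 atm, 298.15 K. To the electronic barrier are added the changes in zero-point energy and thermal enthalpy and the entropy term, which is minus the temperature times the change in entropy. On this step a correction of +1.3 kcal/mol links the electronic barrier, 2.0 kcal/mol, to the barrier in free energy, 3.3 kcal/mol. A median correction of +0.9 kcal/mol comes from 54 counted steps of the class; the range 0.0 kcal/mol to +1.6 kcal/mol covers four of five; the step told here lies inside that range. To estimate a further step of this class, add 0.9 kcal/mol to its electronic barrier and expect to be within 0.9 kcal/mol, as for at least four in five counted steps. For this step the sum is 2.9 kcal/mol, the computed barrier 3.3 kcal/mol: a gap of 0.4 kcal/mol, inside the margin.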